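Which groups sit at the reacting atoms of `C[C:8](C)=[N:5][C@@H:9](N)[NH:4]C>>C[C:8](C)(/[N:5]=[CH:9]/N)[NH:4]C`? Two methyl groups stand on C8, a methyl group and a hydrogen on N4, and an amino group and a hydrogen on C9, while N5 carries no hydrogen. The steps of one class all share one pattern of changing bonds between the same elements; in this step a carbon-nitrogen bond forms, a carbon-nitrogen bond breaks, a carbon-nitrogen single bond becomes a double bond and a carbon-nitrogen double bond becomes a single bond; the members are steps that start from one molecule, taken from a public data set and computed anew. In the steps of one class the same bonds change and the same ones share an atom; the members have at most 10 non-hydrogen atoms.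

What is the reactant? It is an open-chain imine: C8 is the imine carbon, double-bonded to N5, and N5 is joined by a single bond to C9. C9 is a stereocentre as drawn, and it holds three nitrogens: N4, N5 and the amino nitrogen.

Which bonds change? The methylamino group, N4 with its methyl group and its hydrogen, stands on C9 in the reactant and on C8 in the product. The new bond N4-C8 forms and C9-N4 breaks. In the same step C8-N5 drops to a single bond and C9-N5 rises to a double bond.

What shape do the reacting atoms take on the path? At the saddle point N4, C8, N5 and C9 form a ring of four atoms.

What is new in the product? It is an amidine: C9 now bears a hydrogen, the amino group and a double bond to N5, and C8 is a saturated carbon holding two nitrogens.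

The geometries come from B3LYP-D3(BJ)/def2-SVP; the barriers, electronic energies in the gas phase, count from the minimum at the reactant end of the path.

The barrier of this step: 49.5 kcal/mol at B3LYP-D3(BJ)/def2-SVP; 48.3 kcal/mol at ωB97M-V/def2-TZVP; the move, -1.2 kcal/mol. The class's own record, 116 steps computed alike: a median move of -1.3 kcal/mol, eight of ten from -3.4 kcal/mol to +0.4 kcal/mol: this step lies inside that span. Here the allowance outweighs the class's median move, -1.3 kcal/mol; for a next step computed alike expect the barrier at ωB97M-V/def2-TZVP within 2.1 kcal/mol of its barrier at B3LYP-D3(BJ)/def2-SVP plus the class's median: of the steps counted, eight of ten or more bear that out. Left as it stands, this step's 49.5 kcal/mol at B3LYP-D3(BJ)/def2-SVP lies 1.2 kcal/mol from its barrier at ωB97M-V/def2-TZVP; with the median added the sum reads 48.2 kcal/mol and misses by 0.1 kcal/mol: within the allowance. This step belongs to the 116 steps counted.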